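A: `[Pd+:6](<-[P:5](C)(c1ccccc1)C)([c:4]1ccc([C@@]2(C)C(N(Nc3ccc(cc3)OC)C(=O)O2)=O)cn1)<-[OH:3][B-:1]1([c:2]2ccc(cc2)F)OCCO1>>[Pd:6]([c:2]1ccc(cc1)F)([c:4]1ccc([C@]2(C(N(C(O2)=O)Nc2ccc(OC)cc2)=O)C)cn1)(<-[P:5](C)(C)c1ccccc1)<-[OH:3][B:1]1OCCO1` C2 leaves B1 for Pd6.

B: The change drawn is a transmetalation from a bound boronate. The drawing puts the pyridyl carbon C4, the hydroxyl oxygen O3 and a phosphine on palladium Pd6, and O3 also links to boron B1.

A: Which phosphine is it?

B: The phosphine is dimethylphenylphosphine, bound through P5. Besides O3, B1 holds the fluorophenyl ring through C2 and the two oxygens of a five-membered glycol ring. C2 already touches Pd6 at the start, though the drawing shows no bond between the two.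

A: How far does the calculation reach?

B: Only this step of the coupling was computed, starting from the bound boronate.

A: What produced the figures?

B: Both geometries and energies stem from a neural network potential, OrbMol v2.

A: The forecaster, given the drawing alone, read the start as a zwitterion, a cationic palladium held through the O3 bridge to a tetrahedral boronate, and judged that charge separation costly in the gas phase. With the pre-organisation done, the forecaster saw only one motion left, a shift into a true sigma bond through the four-membered ring of Pd6, O3, B1 and C2. The electron-rich boronate carbon seemed a good nucleophile and the cationic metal a good acceptor, though the carbon had to enter facing a strongly donating phosphine and the fluorine took a little from its nucleophilicity. The glycol ring looked helpful, as boron could relax to a neutral three-coordinate form with oxygen donation, and so the forecaster settled on a moderate barrier. Transfer, in the forecaster's view, cancelled the charge separation and gave a strong metal-aryl bond at the price of a weakened O3 link, and the net result had to be clearly downhill. At the transition state the forecaster pictured a ring fairly product-like on the metal side, with the new bond only a little beyond its final value and the old one well stretched.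

B: Gas-phase electronic energy is meant, counted from the starting minimum. The path takes a climb of 10.9 kcal/mol to the saddle point. The path was traced from a single initial conformer. The guess for the barrier, 12.0 kcal/mol, turned out 1.1 kcal/mol too high. The second minimum sits 2.0 kcal/mol below the first. For end minus start the guess stood at -14.0 kcal/mol, 12.0 kcal/mol too low. The second minimum faces a barrier of 12.9 kcal/mol for the way back.

A: What do the bonds of the ring do along the path?

B: At the transition state Pd6-C2 reads 2.14 Å; it is 2.30 Å in the first minimum and 2.05 Å in the second minimum. On the forming bond at the transition state the forecaster gave 2.13 Å, which is 0.01 Å too short. In the first minimum C2-B1 is 1.65 Å, at the saddle point 2.04 Å. On the breaking bond at the transition state the forecaster named 1.95 Å, which is 0.09 Å too short. Pd6-O3 is 2.13 Å in the first minimum and 2.16 Å in the transition state. At the saddle point C2 stands opposite P5, and O3 opposite C4. The angle P5-Pd6-C2 is 175° at the saddle point and 175° in the second minimum. The angle C4-Pd6-C2 moves from 104° through 89° at the saddle point to 85°. At the saddle point the total of the angles between the oxygens at B1 comes to 343°; it is 328° in the first minimum and 360° in the second minimum.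

A: What target stands behind these figures?

B: The potential imitates ωB97M-V with def2-TZVPD.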